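Let us put the step on the board: `C=[C:4]1C[N:1]=[CH:9][N:3]=[C:2]1N>>C=[C:4]1C[N:1]1/[CH:9]=[N:3]\[C-:2]=[NH2+]`. C2 carries the amino group and is doubly bonded to N3. C4 carries the exocyclic methylene group. N1 is doubly bonded to C9, which bears a single hydrogen. N1 and C4 are both attached to the ring methylene carbon, the one atom between them on the short way round.

The reactant is a six-membered ring, and the product holds a three-membered ring with an open chain on its nitrogen. Reading across the arrow, C4-N1 forms and C2-C4 breaks. C9-N1 and C2-N3 drop to single bonds, and C9-N3 and the bond from C2 to the amino nitrogen rise to double bonds. As drawn, the product puts a formal negative charge on C2 and a formal positive charge on the amino nitrogen.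

So what do we ask? How far has each of the two bonds come at the transition state? Where does that point lie between the two ends? Does negative charge gather on C2 on the way there? And how high is the climb?

Take the geometry. The saddle point has lengths of 1.51 Å for C4-N1 and 2.07 Å for C2-C4 at the transition state. Beside those we set C2-C4 at 1.49 Å at the reactant end of the path and C4-N1 at 1.37 Å at the product end of the path.

For a measure of progress, bond orders are Wiberg bond orders in the IAO basis and charges are IAO charges, at B3LYP-D3(BJ)/def2-SVP. The saddle point has C4-N1 with a bond order of 0.85 at the transition state and C2-C4 with a bond order of 0.41. C4-N1 has made 79% of its change in bond order, and C2-C4 has made 60% of its change in bond order. Which of the two has come further? At the transition state, C4-N1 is further along than C2-C4. Around C9 we find C9-N1 with a bond order of 1.16 at the transition state and C9-N3 with a bond order of 1.56.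

Now the position of the saddle point. The two forming and breaking bonds have made 70% of their change in bond order on average, and this is a late transition state. We also note that the path runs in one stage.

What about C2? The calculation has a charge of 0.28 e on C2 at the reactant end of the path and a charge of 0.08 e on C2 at the transition state. Its old partner C4 has a charge of -0.03 e on C4 at the reactant end of the path and a charge of 0.07 e on C4 at the transition state.

That leaves the energies, and energies are given in electronic energy at M06-2X/def2-TZVP//B3LYP-D3(BJ)/def2-SVP in the gas phase, unless something else is named, and a barrier is counted from the minimum at the reactant end of the path. The climb comes out as a 99.0 kcal/mol barrier in electronic energy above the minimum at the reactant end of the path at M06-2X/def2-TZVP//B3LYP-D3(BJ)/def2-SVP in the gas phase. And where does the step end? At the product we arrive at a reaction energy in electronic energy between the minima at the two ends of the path at M06-2X/def2-TZVP//B3LYP-D3(BJ)/def2-SVP in the gas phase that comes to 71.3 kcal/mol.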